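The reaction `[H]/N=[C:1](/[NH2:3])[CH2:7]N=C=O>>O=C=N[CH3:7].N=[C:1]=[NH:3]` makes one bond, C7-H3, and breaks two, N3-H3 and C7-C1. Its class: steps of two public data sets, computed anew, in which bonds between the same elements form, break and change their order in the same pattern. The step takes one molecule to two, and the reactant, `[H]/N=[C:1](/[NH2:3])[CH2:7]N=C=O`, is an open chain with two functional groups joined through the methylene carbon C7. On one side of C7 stands an amidine group: its carbon, C1, carries a doubly bonded imine nitrogen with one hydrogen and a singly bonded amino nitrogen, N3, with two hydrogens, one of which is H3. On the other side of C7 stands an isocyanate group, attached through its nitrogen, which is doubly bonded to a carbon that is in turn doubly bonded to oxygen. C7 carries two hydrogens in the reactant, and neither of them is a reacting atom. As drawn, the molecule holds no ring and no formal charge. The single bond C7-C1 breaks, which parts the amidine carbon from the methylene carbon. H3 is the atom passed between the two fragments: its bond to N3 breaks and its new bond to C7 forms in the same step. C1-N3 rises to a double bond. At the saddle point the reacting atoms C1, N3, H3 and C7 form a ring of four atoms. No bond of the isocyanate group changes in this step. The products are methyl isocyanate, `[CH3:7]N=C=O`, in which C7 now bears three hydrogens, and carbodiimide, `N=[C:1]=[NH:3]`, in which C1 stands between two doubly bonded nitrogens and N3 bears one hydrogen. Barriers from the minimum at the reactant end of the path, in electronic energy, in the gas phase, on geometries optimised at B3LYP-D3(BJ)/def2-SVP. 93.1 kcal/mol at M06-2X/def2-TZVP, 94.2 kcal/mol at ωB97M-V/def2-TZVP: this step's barrier moves by +1.1 kcal/mol between the two. Its class, 175 steps computed alike, has a median of -0.5 kcal/mol for that change, with eight of ten from -2.0 kcal/mol to +0.7 kcal/mol: this step lies over the upper end of that span. A small median move, -0.5 kcal/mol: what counts on a next step of this class computed alike is the allowance, 1.5 kcal/mol around the barrier at M06-2X/def2-TZVP with the median added: it held in eight of ten or more of these steps. This step's own sum, 92.6 kcal/mol, misses its barrier at ωB97M-V/def2-TZVP by 1.6 kcal/mol: more than the allowance; taken as it is, the barrier at M06-2X/def2-TZVP misses that at ωB97M-V/def2-TZVP by 1.1 kcal/mol; this step is one of the 175 steps counted.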